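Notes to self on this one. The forecaster had the drawn structures, the bonds that change, the level and the medium, and it had no number from the calculation. The step as drawn: `CC(=O)[C@H:5]([C:9]#[CH:1])[O:6][S:7]C>>CC(=O)[CH:5]=[C:9]=[CH:1][S@@:7](C)=[O:6]`. As drawn, from left to right, this step is a [2,3]-sigmatropic rearrangement of a propargylic sulfenate to an allenyl sulfoxide.

Reading the left side: C5 carries a hydrogen, the acetyl group, the alkyne carbon C9 and O6. O6 is joined to S7, and S7 carries a methyl group. C9 is triply bonded to the terminal carbon C1, which carries one hydrogen. On the right side S7 is attached to C1, keeps its methyl group and is doubly bonded to O6. C5, C9 and C1 now make up an allene, and C5 still has the acetyl group. So C1-S7 forms and C5-O6 breaks. C9-C5 rises to a double bond, O6-S7 rises to a double bond, and C1-C9 goes from triple to double. The reacting atoms C5, O6, S7, C1 and C9 form a ring of five atoms at the transition state.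

Now the forecast. The forecaster pictured one cyclic shift in which a sulfur lone pair would reach C1 while the carbon-oxygen bond let go and the triple bond slipped into the allene. It judged that the exchange at sulfur, with oxygen ending up doubly bound, should be strongly favourable. The forecaster concluded that the step should be clearly downhill, so it expected an early transition state on the reactant side of the path. The acetyl group on C5 should loosen the carbon-oxygen bond somewhat, since the enone conjugation of the product would be partly available at the saddle. The s-cis arrangement should let the carbonyl align with the forming allene and give a slightly better stabilised saddle. The methyl group on sulfur should not hinder the approach of S7 to C1. The barrier should therefore be lower than for a simple propargyl sulfenate. The forecaster expected that C1-S7 would still be long at the saddle, and that C5-O6 would be stretched only moderately.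

Start with the breaking bond: the calculation has C5-O6 measuring 1.43 Å at the reactant end of the path. Next comes C5-O6 measuring 1.95 Å at the transition state. The forecast of 1.95 Å for C5-O6 is exactly the calculated value and counts as a hit.

The forming bond is next: the optimised structure has C1-S7 measuring 2.59 Å. The forecast of 2.45 Å for C1-S7 is 0.14 Å shorter than the calculated value and counts as a hit. The product side then has C1-S7 measuring 1.85 Å at the product end of the path.

Now the motion across the saddle, where the calculation finds a single imaginary frequency of 239i cm-1. Of the stretching of the two forming and breaking bonds in the imaginary mode, C1-S7 makes up 44%, and of the stretching of the two forming and breaking bonds in the imaginary mode, C5-O6 makes up 56%.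

To see how far each bond has come, one convention is needed: by bond order is meant the Wiberg bond order in the IAO basis, by charge the IAO charge, at B3LYP-D3(BJ)/def2-SVP. The two drawn bonds stand at a C1-S7 bond order of 0.24 at the transition state and a C5-O6 bond order of 0.44. Elsewhere in the ring there are a C9-C5 bond order of 1.33, an O6-S7 bond order of 1.14 and a C1-C9 bond order of 2.53. C1-S7 has covered 29% of the way to its product bond order, and C5-O6 has covered 54% of the way to its product bond order. The two forming and breaking bonds have made 42% of their change in bond order on average. At the transition state, C5-O6 is further along than C1-S7. The calculation assigns a synchronicity of 0.71 at the transition state, and along the path the bonds change in one stage. On the position of the transition state, the blind forecast that the transition state would be early does not hold: this is a central transition state.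

Charges on the two atoms of the sulfur-oxygen link: the calculation has 0.32 e on S7 at the reactant end of the path and -0.50 e on O6. Set beside those stand 0.63 e on S7 at the transition state and -0.64 e on O6.

That leaves the energy. The setting, unless another is named: electronic energy, PBE0-D3(BJ)/def2-TZVP//B3LYP-D3(BJ)/def2-SVP, the gas phase, with a barrier measured from the minimum at the reactant end of the path. The whole step comes with a reaction energy that comes to -13.2 kcal/mol between the minima at the two ends of the path, in electronic energy at PBE0-D3(BJ)/def2-TZVP//B3LYP-D3(BJ)/def2-SVP in the gas phase. The climb comes out as a 16.3 kcal/mol barrier above the minimum at the reactant end of the path, in electronic energy at PBE0-D3(BJ)/def2-TZVP//B3LYP-D3(BJ)/def2-SVP in the gas phase. The blind forecast of 18.0 kcal/mol for the barrier in electronic energy above the minimum at the reactant end of the path at PBE0-D3(BJ)/def2-TZVP//B3LYP-D3(BJ)/def2-SVP in the gas phase lies 1.7 kcal/mol over the calculated value and counts as a hit.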